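A: Start from the drawing: `C[N+:9](=[CH2:3])[CH-:7][C:2]1=[C:5]([CH3:6])CCC1>>C[N:9]([CH3:3])/[CH:7]=[C:2]1/CCC[C:5]1=[CH2:6]`. N9 carries a methyl group and bears the formal positive charge. It is double-bonded to the methylene carbon C3 and single-bonded to C7, which bears the formal negative charge.

B: What stands next to C7?

A: C2, a ring carbon, double-bonded to C5. C5 carries the methyl carbon C6. The ring has five members.

B: Which hydrogen moves, and where does it land?

A: H6, which is bonded to C6. Walk the chain from there: C5, C2, C7, N9, C3. In the product the former H6 is bonded to C3, which is now a second methyl group on N9.

B: What has to change along that chain?

A: H6-C6 breaks and H6-C3 forms. C6-C5 rises to a double bond, C5-C2 drops to a single bond, C2-C7 rises to a double bond, and N9-C3 drops to a single bond. The product carries no formal charges.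

A: The step drawn here, read from left to right, is a [1,6] shift of hydrogen from a methyl group, cis to the dipole on the far carbon of the vinyl group, to the methylene end of a vinyl azomethine ylide, giving an N-methyl-1-aminodiene.

B: How high is the climb for H6 on its way from C6 to C3? From which starting point is it counted? Does the number move with the level of theory, or with a continuum solvent?

A: The setting, unless another is named: electronic energy, ωB97M-V/def2-TZVP//B3LYP-D3(BJ)/def2-SVP, the gas phase, with a barrier measured from the reactant at its lowest located minimum.

B: And the barrier in that setting?

A: The calculation finds a barrier that comes to 8.4 kcal/mol above the reactant at its lowest located minimum, in electronic energy at ωB97M-V/def2-TZVP//B3LYP-D3(BJ)/def2-SVP in the gas phase.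

B: The path has a minimum of its own at the reactant end. What comes out from that starting point?

A: That count yields a barrier that comes to 8.8 kcal/mol above the minimum at the reactant end of the path, in electronic energy at ωB97M-V/def2-TZVP//B3LYP-D3(BJ)/def2-SVP in the gas phase.

B: Now the level. What does each one give on the same geometries?

A: On the geometries optimised at B3LYP-D3(BJ)/def2-SVP, the saddle point's and those of the minima on both sides, the barrier in electronic energy above the reactant at its lowest located minimum in the gas phase comes to 5.9 kcal/mol at B3LYP-D3(BJ)/def2-SVP, 6.5 kcal/mol at M06-2X/6-31G(d), 9.2 kcal/mol at M06-2X/def2-TZVP and 8.4 kcal/mol at ωB97M-V/def2-TZVP.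

B: And each shift against the level of the geometries?

A: In electronic energy in the gas phase, the change from B3LYP-D3(BJ)/def2-SVP to M06-2X/6-31G(d)//B3LYP-D3(BJ)/def2-SVP moves the barrier, counted from the reactant at its lowest located minimum, by 0.6 kcal/mol: the two values count as about the same. In electronic energy in the gas phase, the change from B3LYP-D3(BJ)/def2-SVP to M06-2X/def2-TZVP//B3LYP-D3(BJ)/def2-SVP raises the barrier, counted from the reactant at its lowest located minimum, by 3.3 kcal/mol.

B: What about a continuum solvent?

A: At B3LYP-D3(BJ)/def2-SVP, in electronic energy, a conductor-like polarizable continuum model of acetonitrile in place of the gas phase moves the barrier, counted from the reactant at its lowest located minimum, by 0.7 kcal/mol: the two values count as about the same. At B3LYP-D3(BJ)/def2-SVP, in electronic energy, the SMD (solvation model based on density) continuum model of acetonitrile in place of the gas phase moves the barrier, counted from the reactant at its lowest located minimum, by 0.7 kcal/mol: the two values count as about the same.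

B: And the other solvent?

A: At B3LYP-D3(BJ)/def2-SVP, in electronic energy, a conductor-like polarizable continuum model of toluene in place of the gas phase moves the barrier, counted from the reactant at its lowest located minimum, by 0.4 kcal/mol: the two values count as about the same. At B3LYP-D3(BJ)/def2-SVP, in electronic energy, the SMD (solvation model based on density) continuum model of toluene in place of the gas phase moves the barrier, counted from the reactant at its lowest located minimum, by 0.3 kcal/mol: the two values count as about the same.

B: Where does the step lead?

A: The step has a -19.8 kcal/mol reaction energy between the minima at the two ends of the path, in electronic energy at B3LYP-D3(BJ)/def2-SVP in the gas phase. The same step has a -22.3 kcal/mol reaction energy between the minima at the two ends of the path, in electronic energy at ωB97M-V/def2-TZVP//B3LYP-D3(BJ)/def2-SVP in the gas phase.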